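How far is the barrier of this step corrected, and what margin do I keep for a further reaction of its class?

Let us begin with what sits on and next to the reacting atoms in the reaction as drawn: `c1coc([C:13]2=[CH:4][CH2:10][CH2:7][CH:2]=[CH:1]2)c1.O=C1OC(=O)[CH:12]=[CH:3]1>>c1coc(-[c:13]2[cH:1][cH:2][cH:7][cH:10][cH:4]2)c1.O=C1OC(=O)[CH2:12][CH2:3]1`.

The step drawn here, read from left to right, is a transfer of two hydrogens from a dihydroarene to an alkene, drawn as one step.

The dihydroarene is `c1coc([C:13]2=[CH:4][CH2:10][CH2:7][CH:2]=[CH:1]2)c1`. Its six-membered ring runs through C13, C4, C10, C7, C2 and C1. C13-C4 and C2-C1 are drawn as double bonds. C10 and C7 are neighbouring ring carbons, and each bears two hydrogens: H10 is the one that moves from C10, and H7 is the one that moves from C7. C10 is also bonded to C4, and C7 to C2. A furan ring stands on C13, joined through the furan carbon next to its oxygen. C13 bears no hydrogen, while C4, C2 and C1 bear one each.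

The alkene is `O=C1OC(=O)[CH:12]=[CH:3]1`, a cyclic anhydride. Its five-membered ring holds C12, C3, two carbonyl carbons and one ring oxygen. C3-C12 is drawn as a double bond, and each of these two carbons bears one hydrogen and one carbonyl carbon.

Now the changes. The H10-C10 bond breaks and the C7-H7 bond breaks. On the anhydride, the H10-C3 bond forms and the H7-C12 bond forms. C3-C12 drops to a single bond. In the six-membered ring, C10-C7, C10-C4, C7-C2 and C13-C1 gain double-bond character, while C2-C1 and C13-C4, drawn double in the reactant, become bonds of a benzene ring.

New in the products are that benzene ring in `[cH:7]1[cH:2][cH:1][c:13](-c2ccco2)[cH:4][cH:10]1`, with one hydrogen each on C10 and C7 and the furan ring still on C13, and the saturated anhydride `O=C1[CH2:3][CH2:12]C(=O)O1`, with two hydrogens each on C3 and C12.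

Both barriers count from the separated molecules, at B3LYP-D3(BJ)/def2-SVP, with geometries and harmonic frequencies of that level, as ideal gases at 298.15 K and 1 atm each; in this class two molecules meet at the saddle point.

From electronic to Gibbs free energy a barrier adds three changes: zero-point energy, thermal enthalpy, and entropy times minus the temperature.

15.5 kcal/mol in electronic energy, 24.5 kcal/mol in free energy: a correction of +9.0 kcal/mol.

Two molecules become one unit at the saddle point, so free motion turns into vibration: the entropy term alone comes to +12.3 kcal/mol.

33 reactions counted for the class: a median correction of +8.8 kcal/mol, four in five between +8.5 kcal/mol and +9.8 kcal/mol; here it lies inside that range.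

For a further reaction of the class: its electronic barrier plus 8.8 kcal/mol, margin 1.0 kcal/mol: enough in at least four of five counted reactions.

This reaction's own sum, 24.3 kcal/mol, misses the computed 24.5 kcal/mol by 0.2 kcal/mol: inside the margin. B3LYP-D3(BJ)/def2-SVP puts this step's electronic barrier too low: on the same geometries ωB97M-V/def2-TZVP gives 28.8 kcal/mol.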